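Exam question: how does the step `Clc1ccccc1C[C:2]#[CH:3].C[B:6](C)[Cl:9]>>C[B:6](C)/[CH:3]=[C:2](/Cc1ccccc1Cl)[Cl:9]` run, bond by bond, and how high is its barrier?

The alkyne carbon C3 is the terminal one and carries a single hydrogen. Its neighbour C2 carries a methylene group, and that methylene group links the alkyne to a benzene ring with a chlorine on the ring carbon next to the point of attachment. Boron B6 carries two methyl groups and Cl9. Partner A is `[CH:3]#[C:2]Cc1ccccc1Cl`, which bears C2 and C3, and partner B is `C[B:6](C)[Cl:9]`, which bears B6 and Cl9. As drawn, from left to right, this step is a haloboration of an alkyne, boron and the halogen adding to one side over four centres.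

Comparing the two sides, C3-B6 forms, C2-Cl9 forms and B6-Cl9 breaks, so boron ends on C3 and chlorine ends on C2. C3-C2 is drawn triple on the left and double on the right. C3 keeps its hydrogen and C2 keeps its methylene group.

How long are the three bonds at the saddle point? The optimised structure has C3-B6 at 1.70 Å and C2-Cl9 at 2.50 Å and B6-Cl9 at 2.03 Å at the transition state. For what comes next, the charges are IAO charges and the bond orders are of Wiberg's kind, in the IAO basis, at B3LYP-D3(BJ)/def2-SVP.

How far has each bond come? C3-B6 has made 63% of its change in bond order at the transition state. On the other new bond, C2-Cl9 has made 20% of its change in bond order, and on the bond that breaks, B6-Cl9 has made 39% of its change in bond order. C3-B6 is further along than C2-Cl9 at the transition state, and at the transition state, B6-Cl9 is further along than C2-Cl9.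

Where does this point lie between the two ends of the path? The three forming and breaking bonds have made 41% of their change in bond order on average at the transition state, and this is a central transition state.

What happens to the charge on the two ends of C2-Cl9? The calculation places -0.13 e on Cl9 at the reactant end of the path and -0.28 e on Cl9 at the transition state. Beside these stand 0.00 e on C2 at the reactant end of the path and 0.21 e on C2 at the transition state.

Energies come next, and unless the sentence names something else, read every energy as free energy (harmonic, 1 atm) at ωB97M-V/def2-TZVP on geometries from B3LYP-D3(BJ)/def2-SVP in the gas phase and every barrier as measured from the separated molecules.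

What does it cost to bend each partner into its shape at the saddle point? The electronic distortion energy of partner B at B3LYP-D3(BJ)/def2-SVP in the gas phase, 28.1 kcal/mol, is larger than that of partner A, 17.7 kcal/mol. The 17.7 kcal/mol of electronic energy to distort partner A, the 28.1 kcal/mol of electronic energy to distort partner B and the electronic interaction energy of -35.3 kcal/mol between them add up to the barrier of 10.5 kcal/mol in electronic energy above the separated molecules at B3LYP-D3(BJ)/def2-SVP in the gas phase.

How high is the barrier in free energy? The calculation arrives at a 28.6 kcal/mol barrier at ωB97M-V/def2-TZVP//B3LYP-D3(BJ)/def2-SVP in the gas phase, in free energy (harmonic, 1 atm), above the separated molecules.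

Where does the step end? It closes with a 1.9 kcal/mol reaction energy at ωB97M-V/def2-TZVP//B3LYP-D3(BJ)/def2-SVP in the gas phase, in free energy (harmonic, 1 atm), between the separate, relaxed molecules of the two sides.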